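Let us put the hydrogen member on the board as drawn: `C[N:5]([CH:1]=[O:3])[SiH:8](C)C>>C/[N:5]=[CH:1]/[O:3][SiH:8](C)C`. On the left, C1 carries O3, a hydrogen and N5, and N5 carries a methyl group and the silicon atom Si8, which has two methyl groups and its own hydrogen. The isopropyl member, `CC(C)[C:1](=[O:3])[N:5](C)[SiH:8](C)C`, has the same atoms around N5 and Si8, with an isopropyl group on C1 in place of that hydrogen. Reading across the arrow, Si8-N5 breaks and Si8-O3 forms, and the silyl group moves from nitrogen to oxygen. In the drawn product, N5-C1 rises to a double bond and C1-O3 drops to a single bond. The isopropyl member ends as `C/[N:5]=[C:1](/[O:3][SiH:8](C)C)C(C)C`. The group we change stands on C1. That atom is bonded to both N5 and O3, the two ends of the shift, and Si8 is bonded to it on neither side of the arrow.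

What should such a change do? The forecaster reasoned that C1 would take on carbon-nitrogen double-bond character at the transition state. It reasoned that an alkyl group on C1 would support that double bond better than a hydrogen could. The forecaster also expected the isopropyl group to sit against the methyl group on nitrogen, and it expected the reactant to carry that burden already. The silicon should move toward oxygen on the side away from the isopropyl group, and the transition state should pay little new cost. The forecaster judged that neither effect should be large. It concluded that the isopropyl member would have the lower barrier, and it guessed a figure for the gap.

Before any energy goes on the board, we note that energies are given in electronic energy at ωB97M-V/def2-TZVP//B3LYP-D3(BJ)/def2-SVP in the gas phase, unless something else is named, and a barrier is counted from the reactant at its lowest located minimum. On the direction of the change, the blind forecast that the isopropyl member would have the lower barrier holds: the barrier in electronic energy above the reactant at its lowest located minimum at ωB97M-V/def2-TZVP//B3LYP-D3(BJ)/def2-SVP in the gas phase for the hydrogen member, 17.6 kcal/mol, is higher than that for the isopropyl member, 13.0 kcal/mol. The blind forecast of 1.5 kcal/mol for the gap by which the isopropyl member would lie below the other, both barriers taken in electronic energy above the reactant at its lowest located minimum at ωB97M-V/def2-TZVP//B3LYP-D3(BJ)/def2-SVP in the gas phase, came out 3.1 kcal/mol too small. Read from the hydrogen member to the isopropyl member, the barrier in electronic energy above the reactant at its lowest located minimum at ωB97M-V/def2-TZVP//B3LYP-D3(BJ)/def2-SVP in the gas phase of the isopropyl member lies 4.6 kcal/mol below that of the hydrogen member.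

Now we look at the two transition states, and we fix our terms: the charges are IAO charges and the bond orders are of Wiberg's kind, in the IAO basis, at B3LYP-D3(BJ)/def2-SVP. The forming bond Si8-O3 ends on an oxygen attached to C1, the atom that carries the change. We ask about that end of the bond now. At O3, the charge on O3 at the transition state of the isopropyl member, -0.54 e, is more negative than that at the transition state of the hydrogen member, -0.51 e. Then we turn to the breaking bond Si8-N5, to the atoms at its two ends and to how evenly the bonds change. Here the two members are about the same in the mean share of their change in bond order that the two forming and breaking bonds have made, the charge on Si8, the charge on N5 and the synchronicity, all at the transition state. On where each saddle point stands along its path, the transition state is central in both members. Taking the step as a whole, the reaction energy in electronic energy between the separate, relaxed molecules of the two sides at ωB97M-V/def2-TZVP//B3LYP-D3(BJ)/def2-SVP in the gas phase for the hydrogen member, 2.5 kcal/mol, and that for the isopropyl member, 2.6 kcal/mol, are about the same. A last line for the board comes from the method behind the geometries: the barrier in electronic energy above the reactant at its lowest located minimum at B3LYP-D3(BJ)/def2-SVP in the gas phase for the hydrogen member, 20.0 kcal/mol, is higher than that for the isopropyl member, 14.9 kcal/mol.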